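In `[CH-:4]=[NH2+:6].COC(C)[CH2:8]C>>COC(C)[CH:8](C)[CH2:4][NH2:6]`, C4-H8 forms, C8-C4 forms and C8-H8 breaks. By its class are meant the steps of two public data sets, computed anew, that share its pattern of bonds formed, broken and changed in order between the same elements.

One reactant, `[CH-:4]=[NH2+:6]`, has two heavy atoms, C4 and N6, joined by a double bond as drawn. C4 carries one hydrogen and a formal negative charge, N6 carries two hydrogens and a formal positive charge, and the molecule as a whole is neutral. The other reactant, `COC(C)[CH2:8]C`, is a neutral, open-chain ether: a butane chain with a methoxy group on its second carbon. C8 is the methylene carbon of that chain next to the carbon with the methoxy group. Its four substituents are a terminal methyl group, that neighbouring carbon, H8 and a second hydrogen. The neighbouring carbon also bears a methyl group and one hydrogen, and none of its bonds is among those that change; the same goes for both bonds to the ether oxygen.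

The changes meet at two carbons. C4 is the atom common to both new bonds, and C8 is the atom that exchanges H8 for C4. H8 leaves C8 and ends on C4, and C4-N6 drops to a single bond. At the saddle point, three of the four named atoms, C4, C8 and H8, form a ring, and C4-N6 lies outside it.

The product, `COC(C)[CH:8](C)[CH2:4][NH2:6]`, is a neutral primary amine with a new carbon-carbon bond at C8: C4 is now a methylene carbon bearing C8, N6, the former H8 and its original hydrogen, N6 is an amino nitrogen, and C8 is a methine carbon.

The geometries come from B3LYP-D3(BJ)/def2-SVP; the barriers, electronic energies in the gas phase, count from the separated molecules. -6.4 kcal/mol: by so much this step's barrier moves from B3LYP/def2-SVP, 25.7 kcal/mol, to B3LYP-D3(BJ)/def2-SVP, 19.3 kcal/mol. The 48 steps of its class computed alike show -4.5 kcal/mol in the median for that change, eight of ten between -6.2 kcal/mol and -3.6 kcal/mol: this step lies under the lower end of that span. A next step of this class computed alike: its barrier at B3LYP/def2-SVP plus the class's median, give or take 1.7 kcal/mol, is what to expect at B3LYP-D3(BJ)/def2-SVP: it held in eight of ten or more of these steps. On this step itself 25.7 kcal/mol with the median added gives 21.2 kcal/mol, 1.9 kcal/mol from the 19.3 kcal/mol at B3LYP-D3(BJ)/def2-SVP: outside that allowance; without the median added the miss is 6.4 kcal/mol; this step is itself among the 48 steps counted.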